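Look at the two structures with me, `O=C[C@H:9]1C[O:4]1` on the left and `[O-]C=[C+:9]C[OH:4]` on the right, and start where the forecaster started. The forecaster thought at once of the atom C9 and of what it would be left with. You can read the bookkeeping off the drawing yourself. C9 sits in a ring of three atoms with O4 and a methylene carbon, and it carries H9 and the aldehyde group. The ring bond C9-O4 breaks. The bond C9-H9 breaks as well. The bond O4-H9 forms, and O4 ends as a hydroxyl oxygen on the methylene carbon. In the product C9 is drawn with a positive charge and with only two neighbours, next to a carbon that bears a negatively charged oxygen.

What did the forecaster make of that? The forecaster reasoned that a carbon left with two neighbours should be costly to make from a closed-shell ring compound. It reasoned that the aldehyde group would take up part of the deficiency at C9, and it thought that this help could only trim the cost. The forecaster argued that the opening of the small ring would give some push. It also pictured the hydrogen crossing a tight angle on its way to the oxygen, and it expected this to add to the climb. From all this the forecaster concluded that the barrier should be high.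

And the look of the saddle point? The forecaster argued that so costly a step should have its transition state late. It expected the ring bond to be stretched beyond its starting length by then. The forecaster pictured the hydrogen as roughly midway in its transfer, and it guessed a stretched bond from C9 to H9 to go with that.

Now to the calculation, and geometry comes before energy. Where does the ring bond begin? The optimised starting structure has C9-O4 measuring 1.42 Å at the reactant end of the path. At the saddle point, where the reacting atoms C9, H9 and O4 form a ring of three atoms, you find C9-O4 measuring 1.75 Å at the transition state. On this distance, the forecast of 2.10 Å for C9-O4 came out 0.35 Å too long.

Next the hydrogen. In the starting structure it is bound with C9-H9 measuring 1.10 Å at the reactant end of the path. The saddle point shows C9-H9 measuring 1.37 Å at the transition state, alongside O4-H9 measuring 1.15 Å. The forecast of 1.35 Å for C9-H9 came out 0.02 Å too short, which counts as a hit.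

What moves when the molecule passes over the top? The saddle point has a single imaginary frequency of 1388i cm-1. Within that mode, of the stretching of the three forming and breaking bonds in the imaginary mode, O4-H9 makes up 50%, and of the stretching of the three forming and breaking bonds in the imaginary mode, C9-H9 makes up 49%. As for the ring bond, of the stretching of the three forming and breaking bonds in the imaginary mode, C9-O4 makes up 1%.

How high is the climb? You need a convention for that question: what follows is electronic energy at B3LYP-D3(BJ)/def2-SVP in the gas phase wherever nothing else is named, with each barrier counted from the minimum at the reactant end of the path. The product end of the path comes with a 61.9 kcal/mol reaction energy in electronic energy between the minima at the two ends of the path at B3LYP-D3(BJ)/def2-SVP in the gas phase. The step itself has a barrier in electronic energy above the minimum at the reactant end of the path at B3LYP-D3(BJ)/def2-SVP in the gas phase that comes to 71.3 kcal/mol. Concerning this height, the blind forecast of 65.0 kcal/mol for the barrier in electronic energy above the minimum at the reactant end of the path at B3LYP-D3(BJ)/def2-SVP in the gas phase came out 6.3 kcal/mol too low.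

One question is left: where on the way from ring to product does the saddle point stand? Lengths alone do not tell you, and you need a second yardstick; bond orders are Wiberg bond orders in the IAO basis and charges are IAO charges. Take the three bonds one at a time. For the new bond to oxygen, O4-H9 has covered 53% of the way to its product bond order at the transition state. For the bond from carbon to hydrogen, C9-H9 has covered 58% of the way to its product bond order. For the ring bond, C9-O4 has covered 49% of the way to its product bond order. Over all of them, on average the three forming and breaking bonds stand at 53% of their change in bond order, and along the path the bonds change in one stage. That brings you to the position of the transition state: the blind forecast that the transition state would be late does not hold: the saddle point is central.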